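Right, class, let us start at the reactant end of the path, with the two molecules on your page as drawn: `C[N:9]=[N+:3]=[N-:4].CN(C)/[CH:5]=[CH:8]/C#N>>CN(C)[C@H:5]1[N:9](C)[N:3]=[N:4][C@@H:8]1C#N`. Take the left side first. In the azide, N9 carries the methyl group, N3 in the middle bears the positive formal charge and N4 bears the negative one. In the alkene, C5 carries the dimethylamino group, C8 carries the cyano group, and the two carbons are joined by a double bond. The step drawn here, read from left to right, is a 1,3-dipolar cycloaddition of an azide to an alkene.

Now compare the two sides of the drawing, atom by atom. On the right you find a ring of five atoms: C5, N9, N3, N4 and C8. Two bonds form, N9-C5 and N4-C8. N9-N3 drops to a single bond, and C5-C8 drops to a single bond. The methyl group stays on N9, the dimethylamino group on C5 and the cyano group on C8. N9 goes to C5 and N4 goes to C8, so each end of the azide is bonded to one carbon of the alkene in the ring. Read the drawing alone and two matters stay open for you: where the transition state lies on the way, and how the two new bonds share the change between them. Walk the path with me and we take them as they come.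

The level is B3LYP-D3(BJ)/def2-SVP in the gas phase, the energies are given in electronic energy and a barrier is counted from the complex of the two partners, unless something else is named. Also, the bond orders are of Wiberg's kind, in the IAO basis and the charges are IAO charges.

Keep your eye on two pairs of atoms, N9 with C5 and N4 with C8. The point at 1% of the stretch of the path in which the bonds change has an electronic energy at B3LYP-D3(BJ)/def2-SVP in the gas phase of 12.9 kcal/mol above the complex of the two partners, with 2.54 Å for N9-C5 (bond order 0.05), 2.58 Å for N4-C8 (0.05).

Where does the transition state lie? The transition state is reached at 47% of the stretch of the path in which the bonds change. And judged by the bond changes themselves? Judged by how far the bond changes have come at the transition state, 41% on average (under 40% early, over 60% late), the transition state is central; the per cent of the stretch says where it lies on the way, which is another measure. How high is that point? The climb comes out as a barrier of 24.3 kcal/mol at B3LYP-D3(BJ)/def2-SVP in the gas phase, in electronic energy, above the complex of the two partners. Beside it stands a barrier of 26.8 kcal/mol at ωB97M-V/def2-TZVP//B3LYP-D3(BJ)/def2-SVP in the gas phase, in electronic energy, above the complex of the two partners.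

Now take the two new bonds, N9-C5 and N4-C8. Do they change together, or one after the other? Along the path N9-C5 lags behind N4-C8. And at the transition state, which of them has come further? At the transition state, N4-C8 is further along than N9-C5. Where does each reach the middle of its change? N4-C8 reaches half of its change at 47% of the stretch of the path in which the bonds change, and N9-C5 reaches half of its change at 65% of that stretch.

Now move along the path and look at N9 with C5 and N4 with C8 once more. The point at 76% of the stretch of the path in which the bonds change has an electronic energy at B3LYP-D3(BJ)/def2-SVP in the gas phase of 14.7 kcal/mol above the complex of the two partners, with 1.90 Å for N9-C5 (bond order 0.58), 1.60 Å for N4-C8 (0.87).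

From the point at 76% of that stretch the energy has 19.8 kcal/mol yet to fall to the minimum at the product end of the path. For the step, the calculation gives a reaction energy of -5.1 kcal/mol at B3LYP-D3(BJ)/def2-SVP in the gas phase, in electronic energy, between the minima at the two ends of the path. On the same geometries the more reliable ωB97M-V/def2-TZVP gives this step a reaction energy of -12.7 kcal/mol.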